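Five atoms make up the ring in which the bonds change at the saddle point of `C[Se@@:8](=[O:6])[CH2:3]/[CH:2]=[CH:4]/C1CCC1>>C[Se:8][O:6][C@@H:4](C1CCC1)[CH:2]=[CH2:3]`: Se8, O6, C4, C2 and C3. The step drawn here, read from left to right, is a [2,3]-sigmatropic rearrangement of an allylic sulfoxide or selenoxide (the Mislow-Evans type).

The molecule on the left is an allylic selenoxide. Its selenium, Se8, carries three groups as drawn: a methyl group, the oxygen O6 and the methylene carbon C3. C3 is joined to C2, and C2 is joined by a double bond to C4. That double bond is drawn trans, and the selenium is drawn as a stereocentre.

The molecule on the right holds the same atoms, joined differently. The oxygen O6 now stands between Se8 and C4, and the methyl group stays on Se8. C2 and C3 have become a vinyl group on C4, with C3 as its terminal methylene. C4 is drawn as a stereocentre, and it carries four different groups: the oxygen, the vinyl group, the cyclobutyl group and a hydrogen.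

Now walk round the atoms that react. C4-O6 forms, joining the oxygen to the alkene carbon at the far end of the chain from selenium. C3-Se8 breaks, parting the selenium from the methylene carbon it was bound to. C2-C3 rises to a double bond, and C4-C2 drops to a single bond. Se8-O6 also drops to a single bond. One bond forms, one breaks, and the other three change their order.

What do the reacting atoms bear? C3 has two hydrogens and no further group. C2 has one hydrogen and no further group. C4 has one hydrogen and the cyclobutyl group, attached through a single ring carbon. Se8 has the methyl group, and O6 has nothing beyond its bond to selenium in the reactant.

The cyclobutyl group is a ring of four carbons, and it stays intact from left to right.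

At B3LYP-D3(BJ)/def2-SVP in the gas phase: electronic energies, counted from the minimum at the reactant end of the path; a bond's progress is the share made of its change in Wiberg bond order between the path's two ends. 7.7 kcal/mol up to the saddle point, -17.8 kcal/mol from end to end of the path. The saddle point in numbers: C4-O6 2.14 Å (bond order 0.31) and C3-Se8 2.52 Å (bond order 0.40). At the saddle point the two forming and breaking bonds have come 39% of their way on the mean; its class, 43 steps computed alike, has a median of 45%, with eight of ten from 39% to 48%: this step lies at the lower edge of that span, within a point of its end. Halved at the median of their reaction energies, -10.6 kcal/mol, these steps show a median of 42% at the saddle points of the more downhill half and of 47% in the other half: in this class the bonds have come less far at the saddle points of the more downhill steps; this step is of the more downhill half. Three classes, computed alike and ordered by their median reaction energies, each with that median and, behind it, the median of how far the bonds have come at its saddle points: 524 steps of the kind a 1,3-dipolar cycloaddition of a sulfine (a thiocarbonyl oxide) to an alkyne: -57.1 kcal/mol, 30%; this step's own class, 43 steps: -10.6 kcal/mol, 45%; 34 steps of the kind a [2,3]-sigmatropic rearrangement of a propargylic sulfenate to an allenyl sulfoxide: +4.2 kcal/mol, 50%. In this step's class the bonds have come within 6 points of the class's median in eight of ten or more of the steps: so much to allow for on a next step of the class; less far the more downhill that next step is. At the more reliable ωB97M-V/def2-TZVP the median reaction energy for this step's class would be about -2 kcal/mol in place of -10.6 kcal/mol. At ωB97M-V/def2-TZVP the median reaction energy for the 1,3-dipolar cycloaddition of a sulfine to an alkyne would be about -49 kcal/mol in place of -57.1 kcal/mol. At ωB97M-V/def2-TZVP the median reaction energy for the [2,3]-sigmatropic rearrangement of a propargylic sulfenate to an allenyl sulfoxide would be about -4 kcal/mol in place of +4.2 kcal/mol, so over half of the steps counted for it are downhill, not uphill.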